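`O=c1o[cH:4][cH:1][cH:8][cH:5]1.CC(=O)N[C:9](C)=[CH2:2]`

Two bonds to make, C5-C2 and C4-C9, in this reaction: `O=c1o[cH:4][cH:1][cH:8][cH:5]1.CC(=O)N[C:9](C)=[CH2:2]>>CC(=O)N[C@:9]1(C)[C@@H:4]2OC(=O)[C@@H:5]([CH:8]=[CH:1]2)[CH2:2]1`. As drawn, from left to right, this step is a Diels-Alder reaction of a 2-pyrone with an alkene. I read the pyrone ring. C4 carries the ring oxygen. C5 is bonded to the carbonyl carbon. On the other partner, C9 carries the nitrogen and a methyl group, and C2 is the methylene end. So C5 takes the methylene end, and C4 takes the carbon with the nitrogen. No bond breaks as drawn. C5-C8 drops to a single bond. C1-C4 drops to a single bond. C2-C9 drops to a single bond. C8-C1 rises to a double bond. In the product the ring oxygen and the carbonyl carbon remain as a bridge between C4 and C5.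

That is one saddle point, and I want its barrier. Which number do I call the barrier? Which kind of energy do I take? From which zero do I count?

I fix my terms now: energies are given in electronic energy at ωB97M-V/def2-TZVP//B3LYP-D3(BJ)/def2-SVP in the gas phase, unless something else is named, and a barrier is counted from the separated molecules. I start from that baseline, and the calculation gives a 20.7 kcal/mol barrier at ωB97M-V/def2-TZVP//B3LYP-D3(BJ)/def2-SVP in the gas phase, in electronic energy, above the separated molecules. I keep that as my reference.

Now the zero-point energy. I get a 22.2 kcal/mol barrier at ωB97M-V/def2-TZVP//B3LYP-D3(BJ)/def2-SVP in the gas phase, in electronic energy with zero-point energy, above the separated molecules.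

The enthalpy of activation is the difference in enthalpy between the transition state and the reactants, the heat taken up at constant pressure in reaching the saddle point. I write down a 21.4 kcal/mol barrier at ωB97M-V/def2-TZVP//B3LYP-D3(BJ)/def2-SVP in the gas phase, in enthalpy, above the separated molecules.

Now free energy. I land on a 37.1 kcal/mol barrier at ωB97M-V/def2-TZVP//B3LYP-D3(BJ)/def2-SVP in the gas phase, in free energy (harmonic, 1 atm), above the separated molecules. Now the low modes. I take a 36.8 kcal/mol barrier at ωB97M-V/def2-TZVP//B3LYP-D3(BJ)/def2-SVP in the gas phase, in free energy (low modes after Grimme, 1 atm), above the separated molecules. Now the standard state. With harmonic modes I read a 35.2 kcal/mol barrier at ωB97M-V/def2-TZVP//B3LYP-D3(BJ)/def2-SVP in the gas phase, in free energy (harmonic, 1 M), above the separated molecules. With the low modes treated as before, I have a 34.9 kcal/mol barrier at ωB97M-V/def2-TZVP//B3LYP-D3(BJ)/def2-SVP in the gas phase, in free energy (low modes after Grimme, 1 M), above the separated molecules.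

Now the other zero. The two partners form a complex at the reactant end of the path, a minimum of its own. The same saddle point carries a 31.1 kcal/mol barrier at ωB97M-V/def2-TZVP//B3LYP-D3(BJ)/def2-SVP in the gas phase, in electronic energy, above the complex of the two partners. Here I note a 34.3 kcal/mol barrier at ωB97M-V/def2-TZVP//B3LYP-D3(BJ)/def2-SVP in the gas phase, in free energy (harmonic, 1 M), above the complex of the two partners.

Now the gap between the two zeros. Counted from the complex of the two partners the barrier in electronic energy at B3LYP-D3(BJ)/def2-SVP in the gas phase is 13.0 kcal/mol higher than counted from the separated molecules. One caution: in a basis of this size each partner borrows the other's basis functions once the two are close, which lowers the complex and the transition state by a few kcal/mol against the separated molecules (basis-set superposition).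

Where does the step lead? The step has a -10.0 kcal/mol reaction energy at B3LYP-D3(BJ)/def2-SVP in the gas phase, in electronic energy, between the minima at the two ends of the path. The step reaches a -18.8 kcal/mol reaction energy at ωB97M-V/def2-TZVP//B3LYP-D3(BJ)/def2-SVP in the gas phase, in electronic energy, between the minima at the two ends of the path.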